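In `N[C:7](N)([OH:9])[C:6](O)(O)[NH2:5]>>N[C:7](N)([NH2:5])[C:6](O)(O)[OH:9]`, the bonds to be made and broken are these: C7-N5 forms, C6-O9 forms, C7-O9 breaks and C6-N5 breaks. A carbon-nitrogen bond forms, a carbon-oxygen bond forms, a carbon-nitrogen bond breaks and a carbon-oxygen bond breaks: this step and the other members of its class, steps that start from one molecule, taken from two public data sets and computed anew, share this pattern of bonds. The class takes in which changing bonds share an atom and leaves out all else in a structure; in size the members go up to 9 non-hydrogen atoms.

The reactant is one neutral molecule of eight non-hydrogen atoms, and its drawing holds no ring and no double bond. Its skeleton is a pair of carbon atoms, C7 and C6, joined by a single bond. Each of these two carbons is saturated, with four single bonds, and each carries nitrogen and oxygen at once. C7 bears two amino groups besides the hydroxyl group of O9. C6 bears two hydroxyl groups besides the amino group of N5. The reacting oxygen O9 carries one hydrogen, and the reacting nitrogen N5 carries two. All four bonds on the list of changes are drawn as single bonds, on whichever side of the arrow they appear. At the saddle point the reacting atoms C7, N5, C6 and O9 form a ring of four atoms. The product is again one neutral molecule, and what is new in it is the pair of bonds C7-N5 and C6-O9: C7 now bears three amino groups, and C6 now bears three hydroxyl groups.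

Both barriers count from the minimum at the reactant end of the path, at B3LYP-D3(BJ)/def2-SVP, with geometries and harmonic frequencies of that level, as an ideal gas at 298.15 K and 1 atm; in this class one molecule passes through the saddle point. Three terms lead from the electronic barrier to the free energy of activation: zero-point energy, thermal enthalpy, and minus the temperature times the entropy, each as a change. The electronic barrier of this step, 83.6 kcal/mol, becomes 79.0 kcal/mol in free energy: the correction amounts to -4.6 kcal/mol. A lone molecule gives up neither its translation nor much of its rotation on the way up, so the entropy term stays small: -0.7 kcal/mol. 104 steps of the class are counted: their median correction is -4.1 kcal/mol, and four of five run from -5.5 kcal/mol to -2.4 kcal/mol; this step's correction lies inside that range. On a further step of the class take 4.1 kcal/mol off the electronic barrier and keep a margin of 1.7 kcal/mol: that held in at least four of five counted steps. Tried on this step: 83.6 kcal/mol with 4.1 kcal/mol taken off comes to 79.5 kcal/mol; the calculation gives 79.0 kcal/mol: 0.5 kcal/mol off, inside the margin.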